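At the reactant end of the path, each bond stands as drawn on the left of this equation: `CCOC(C)(C)[C:2]#[CH:1].C1CO[BH:3]O1>>CCOC(C)(C)[C:2](=[CH2:1])[B:3]1OCCO1`. As drawn, from left to right, this step is a hydroboration of an alkyne by a free monomeric borane, boron and hydrogen adding to one side over four centres. The left side holds two molecules. In `[CH:1]#[C:2]C(C)(C)OCC` the triple bond C2-C1 stands at the end of the chain: C1 carries one hydrogen, and C2 is joined to a quaternary carbon bearing two methyl groups and an ethoxy group. The borane `[BH:3]1OCCO1` is a five-membered ring of one boron, two oxygen and two carbon atoms. The ring boron is B3, and it carries the hydrogen H3. On the right, `[CH2:1]=[C:2]([B:3]1OCCO1)C(C)(C)OCC` has B3 on C2, the carbon joined to the quaternary centre, and the former H3 on C1, which ends the molecule as a methylene group. Two bonds form, C2-B3 and C1-H3, and one breaks, B3-H3. The link C2-C1 is drawn triple on the left and double on the right. B3 has three bonds on each side: two go to ring oxygen atoms, and the third goes to H3 on the left and to C2 on the right. The ring of the borane reappears intact on the right, as do the methyl groups and the ethoxy group on the quaternary carbon.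

What follows is electronic energy at B3LYP-D3(BJ)/def2-SVP in the gas phase, with each barrier counted from the complex of the two partners, wherever nothing else is named. Bond orders are Wiberg bond orders in the IAO basis. What do C2-B3, C1-H3 and B3-H3 look like on the way up? Once 50% of the stretch of the path in which the bonds change lies behind, the electronic energy at B3LYP-D3(BJ)/def2-SVP in the gas phase has come to 33.1 kcal/mol above the complex of the two partners; C2-B3 measures 1.82 Å (bond order 0.47), C1-H3 measures 1.80 Å (0.11), B3-H3 measures 1.25 Å (0.72). Where does the transition state lie? The transition state is reached at 54% of the stretch of the path in which the bonds change. How high is it? The calculation gives a barrier of 33.3 kcal/mol in electronic energy above the complex of the two partners at B3LYP-D3(BJ)/def2-SVP in the gas phase. Beside it stands a barrier of 34.9 kcal/mol in electronic energy above the complex of the two partners at ωB97M-V/def2-TZVP//B3LYP-D3(BJ)/def2-SVP in the gas phase. Is this transition state early or late? Early or late is judged here by the bond orders: on average the three forming and breaking bonds have come 33% of their way at the transition state (early under 40%, late over 60%), which makes it early; the place on the way, in per cent of the stretch, is a second measure. The path has a single stage.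

Next in view is H3, with its bonds to C1 and B3, and beside them the bond from B3 to C2. What are these three bonds like further along the path? Once 75% of the stretch of the path in which the bonds change lies behind, the electronic energy at B3LYP-D3(BJ)/def2-SVP in the gas phase has come to 13.7 kcal/mol above the complex of the two partners; C2-B3 measures 1.57 Å (bond order 0.81), C1-H3 measures 1.18 Å (0.69), B3-H3 measures 1.52 Å (0.21). From the point at 75% of that stretch the energy has 62.2 kcal/mol yet to fall to the minimum at the product end of the path. The step as drawn has a reaction energy that comes to -48.5 kcal/mol in electronic energy between the minima at the two ends of the path at B3LYP-D3(BJ)/def2-SVP in the gas phase.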